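`CCC[C:3]1=[C:4](C(F)(F)F)[N:1](C)[C:9](=[O:7])[C:6]1=O>>CCC[C:3](/[C:4](C(F)(F)F)=[N:1]/C)=[C:6]=O.[C-:9]#[O+:7]`

`CC(=O)N(C)[C:3]1=[C:4](C(F)(F)F)[N:1](C)[C:9](=[O:7])[C:6]1=O>>CC(=O)N(C)[C:3](/[C:4](C(F)(F)F)=[N:1]/C)=[C:6]=O.[C-:9]#[O+:7]`

The two reactions drawn here belong to one class: read from left to right, each is a loss of carbon monoxide from a pyrrole-2,3-dione to an imidoylketene.

Same in the propyl member and the acetyl(methyl)amino member: the reactant is a five-membered ring with one nitrogen and two adjacent ring carbonyl groups. Walking round the ring, for my own reference: C3, C4, N1, C9, C6, then back to C3. C3-C4 is the ring double bond. N1 carries a methyl group, C4 a trifluoromethyl group, C9 its carbonyl oxygen O7, and C6 its own carbonyl oxygen.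

What happens, as drawn: N1-C9 breaks and C9-C6 breaks, and no new bond forms between separate atoms. So the ring opens and C9 leaves with O7 as carbon monoxide. In the open chain, C3-C4 drops to a single bond, N1-C4 rises to a double bond and C6-C3 rises to a double bond; in the carbon monoxide, C9-O7 rises to a triple bond. N1 keeps its methyl group and C4 its trifluoromethyl group, now on an imine carbon. C6 keeps its oxygen and is the middle carbon of the ketene unit. Each reaction gives two products: the open-chain imidoylketene and carbon monoxide.

The one group that differs sits on C3: a propyl chain in the propyl member, and in the acetyl(methyl)amino member a nitrogen bearing a methyl and an acetyl group, bound to C3 through that nitrogen. C3 keeps all its neighbours and neither gains nor loses a bond as drawn. The group is therefore next to C6, which is an atom that loses a bond, and on an atom whose two ring bonds change order.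

Two barriers that lie 1.0 kcal/mol or less apart count as too close to call; for either member a barrier is the height above the reactant at its lowest located minimum; the numbers compared are electronic energies in the gas phase; the geometries come from B3LYP-D3(BJ)/def2-SVP for both levels.

At B3LYP-D3(BJ)/def2-SVP the barrier is 51.5 kcal/mol for the propyl member and 49.8 kcal/mol for the acetyl(methyl)amino member; the acetyl(methyl)amino member's is the lower by 1.7 kcal/mol.

At ωB97M-V/def2-TZVP one finds a barrier of 48.8 kcal/mol for the propyl member and of 47.1 kcal/mol for the acetyl(methyl)amino member; between the two lies a gap of 1.7 kcal/mol, the acetyl(methyl)amino member being the lower.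

Between B3LYP-D3(BJ)/def2-SVP and ωB97M-V/def2-TZVP the two barriers move by -2.7 kcal/mol (the propyl member) and -2.7 kcal/mol (the acetyl(methyl)amino member): taken as the acetyl(methyl)amino member's barrier less the propyl member's, the gap is -1.7 kcal/mol before the change and after, the same to the tenth.

Taking the counted pairs of the class together, 252 pairs of 158 reactions, by size, the median move is 2.7 kcal/mol for a barrier and 0.5 kcal/mol for a gap, and eight gaps of ten move by 1.2 kcal/mol or less; taken over the 186 pairs whose gap is called at B3LYP-D3(BJ)/def2-SVP: the same order at ωB97M-V/def2-TZVP in 164, the other order in none, too close to call in 22; the class's count takes in this pair too.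

Turning to a further pair of the class, take the gap at B3LYP-D3(BJ)/def2-SVP as the estimate of the gap at ωB97M-V/def2-TZVP, usually to within 1.2 kcal/mol; a single barrier is another matter: its median move, 2.7 kcal/mol, is at least twice the gap's, 0.5 kcal/mol; none of these numbers says how accurate either level is.

For this pair the gap's move is 0.0 kcal/mol: within the 1.2 kcal/mol that covers eight cases of ten; the acetyl(methyl)amino member has the lower barrier at B3LYP-D3(BJ)/def2-SVP and at ωB97M-V/def2-TZVP alike: the order holds.

How often such an estimate holds was counted on some computed cases of the class; for further cases it may hold less often.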